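I start from the drawing: `n1c(C)nc2n(-c3ccc(cc3)F)[c:6](nc2c1NC(C1CC1)C1CC1)[CH3:4].c1c2c(ccc1)C(=O)[N:2](C2=O)[O:8]>>C1C(C1)C(Nc1nc(C)nc2c1n[c:6]([CH2:4])n2-c1ccc(F)cc1)C1CC1.c1ccc2C(=O)[N:2]([OH:8])C(c2c1)=O`. C4 is a methyl carbon on C6. C6 is a ring carbon with two ring nitrogens beside it. One of those nitrogens carries a fluorophenyl group. The substrate also has a second methyl group and an amino group bearing a dicyclopropylmethyl group, both on the other ring. In the phthalimide oxyl, O8 sits on N2. N2 is bonded to two carbonyl carbons, and both of those are joined to a benzene ring. O8 carries no hydrogen and is the radical centre.

Which bonds change? C4-H4 breaks. H4-O8 forms. The drawing shows a hydrogen atom transfer to the phthalimide N-oxyl radical.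

What would one expect from these structures? The forecaster was shown the drawings, the changing bonds, the method and the questions, but no number. The forecaster reasoned that the strengths of the bond lost and the bond gained should set the barrier. It expected the polar character of the transition state to count too. The forecaster thought the new oxygen-hydrogen bond would be fairly weak for its kind. It reasoned that the C4-H4 bond should be activated, much as at a benzylic position. The forecaster argued that the radical at C4 would delocalise into the fused ring system. It expected the electron-rich ring system to donate some charge toward the electrophilic oxyl. The forecaster judged that the step should be close to thermoneutral. That should place H4 close to the centre between C4 and O8. The forecaster reasoned that the oxygen-hydrogen bond is intrinsically the shorter one, so H4-O8 should be the shorter distance.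

Now the geometry. I begin with a C4-H4 distance of 1.09 Å at the reactant end of the path. The saddle point shows an H4-O8 length of 1.22 Å and C4-H4 at 1.32 Å. Then comes an H4-O8 distance of 0.98 Å at the product end of the path. The blind forecast of 1.20 Å for H4-O8 at the transition state proved 0.02 Å too short. The forecast of 1.31 Å for C4-H4 was 0.01 Å too short.

I look next at the bonds beside the reacting atoms. The calculation finds a C6-C4 separation of 1.49 Å at the reactant end, a C6-C4 distance of 1.43 Å in the transition state and a C6-C4 distance of 1.37 Å at the path's product end. Then I take an N2-O8 distance of 1.25 Å in the path's first minimum, an N2-O8 distance of 1.32 Å in the transition structure and an N2-O8 distance of 1.36 Å at the end of the path.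

Now the energies. Numbers mean gas-phase free energy (low modes after Grimme, 298 K, 1 atm), measured from the complex of both partners. Both geometries and energies were taken from a neural network potential named OrbMol v2. The potential approximates ωB97M-V/def2-TZVPD. A small network taught on like steps at the potential's target DFT level adjusted the electronic energies and left the geometries unchanged.

How high is the climb? I get a barrier that comes to 19.7 kcal/mol. The blind forecast of 15.0 kcal/mol for the barrier came out 4.7 kcal/mol too low. A single arrangement and conformer of the partners was followed, and a lower one may exist.

And the balance of the step? The calculation shows an 8.1 kcal/mol reaction energy from one end of the path to the other, the products lying together as one complex. At this level, and from complex to complex, the step is more uphill than the forecaster's guess of close to thermoneutral. The correction enters the electronic energy only, and the thermal terms are the potential's own.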